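What is actually shared here, before anything is claimed about a difference? Both paths start from the same two molecules, `C=C/[CH:1]=[N+:5](\[CH2-:3])C` and `[CH:8]#[C:2]CC`. In the nitrogen-containing molecule, C1 carries a vinyl group and is double-bonded to N5; N5 carries a methyl group and is also bonded to C3, a methylene end. N5 bears the formal positive charge and C3 the formal negative one. In the other molecule, a triple bond joins C2, which carries the ethyl group, to C8, which carries a hydrogen. Both paths make two new carbon-carbon bonds and close a ring of five atoms: C1, N5, C3, C2 and C8. On both, C1-N5 drops to a single bond, and the two carbons of the triple bond stay joined by a double bond in the product.

Where, then, is the fork? It lies in the pairing of the ends, and nothing else in the drawn bonds differs. The substituted carbon at unsubstituted carbon path is drawn as `C=C/[CH:1]=[N+:5](/C)[CH2-:3].CC[C:2]#[CH:8]>>C=C[C@H:1]1[N:5](C)[CH2:3][C:2](CC)=[CH:8]1`: here C1-C8 forms and C3-C2 forms. The substituted carbon at substituted carbon path is drawn as `C=C/[CH:1]=[N+:5](/C)[CH2-:3].CC[C:2]#[CH:8]>>C=C[C@@H:1]1[N:5](C)[CH2:3][CH:8]=[C:2]1CC`: here C1-C2 forms and C3-C8 forms. At both transition states the reacting atoms form a ring of five atoms.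

Three things have to be known. How far has each new bond come at its transition state? How high is each barrier? And what, at the atoms, tells the two transition states apart?

The bond progress needs a defined measure. By bond order is meant the Wiberg bond order in the IAO basis, by charge the IAO charge, at B3LYP-D3(BJ)/def2-SVP. Take the pairing of C2 with C3 to begin with. C1-C8 has covered 19% of the way to its product bond order at the transition state of the substituted carbon at unsubstituted carbon path, and C3-C2 has covered 24% of the way to its product bond order. Now the same question for the pairing of C2 with C1. C1-C2 has covered 15% of the way to its product bond order at the transition state of the substituted carbon at substituted carbon path, and C3-C8 has covered 26% of the way to its product bond order. Where do these points stand on the way from the starting molecules to the ring? The transition state is early in both paths.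

Heights come next, and their terms have to be stated. What follows is electronic energy at ωB97M-V/def2-TZVP on geometries from B3LYP-D3(BJ)/def2-SVP in the gas phase wherever nothing else is named, with each barrier counted from the separated molecules. How high is each barrier? The barrier in electronic energy above the separated molecules at ωB97M-V/def2-TZVP//B3LYP-D3(BJ)/def2-SVP in the gas phase on the substituted carbon at substituted carbon path, 1.8 kcal/mol, and that on the substituted carbon at unsubstituted carbon path, 2.8 kcal/mol, are about the same. Is that gap enough to separate them? The barrier in electronic energy above the separated molecules at ωB97M-V/def2-TZVP//B3LYP-D3(BJ)/def2-SVP in the gas phase of the substituted carbon at unsubstituted carbon path and that of the substituted carbon at substituted carbon path lie 0.9 kcal/mol apart, which counts as about the same. What may be said of the two paths side by side? The substituted carbon at substituted carbon path and the substituted carbon at unsubstituted carbon path lie too close to name a winner.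

Do the products tell the paths apart? The reaction energy in electronic energy between the separate, relaxed molecules of the two sides at ωB97M-V/def2-TZVP//B3LYP-D3(BJ)/def2-SVP in the gas phase on the substituted carbon at substituted carbon path, -82.0 kcal/mol, and that on the substituted carbon at unsubstituted carbon path, -81.7 kcal/mol, are about the same.

What remains at the atoms? Begin with the two carbons of the nitrogen-containing molecule that receive the new bonds. The two paths are about the same in the charge on C1 and the charge on C3, all at the transition state. Then turn to the carbons of the former triple bond, whose partners differ between the paths. The calculation places -0.28 e on C8 at the transition state of the substituted carbon at unsubstituted carbon path and -0.06 e on C2. The rival path carries -0.27 e on C8 at the transition state of the substituted carbon at substituted carbon path and -0.06 e on C2.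

One check remains for a sceptic: the barriers from the method that supplied the geometries. The barrier in electronic energy above the separated molecules at B3LYP-D3(BJ)/def2-SVP in the gas phase on the substituted carbon at unsubstituted carbon path, 0.9 kcal/mol, is higher than that on the substituted carbon at substituted carbon path, -0.8 kcal/mol.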